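In `O=[C:4]=[C:8](Cl)Cl.CC(C)(c1ccco1)[C:3]#[CH:5]>>CC(C)(c1ccco1)[C:3]1=[CH:5][C:8](Cl)(Cl)[C:4]1=O`, two bonds have to be made, C8-C5 and C4-C3. C8 is the ketene carbon that holds both chlorines, and C4 is the ketene carbon that holds the oxygen. C5 is the terminal alkyne carbon with its hydrogen, and C3 is the alkyne carbon joined to the quaternary carbon with its two methyl groups and its furan ring. Nothing is drawn as breaking outright, yet C8-C4 drops to a single bond and C3-C5 drops to a double bond. In the product, C3, C5, C8 and C4 make up a four-membered ring, with the oxygen still on C4 and both chlorines still on C8.

As drawn, from left to right, this step is a [2+2] cycloaddition of a ketene with an alkyne to a cyclobutenone.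

Where do the geometries come from? The saddle point and the minima on both sides were optimised at B3LYP-D3(BJ)/def2-SVP, and each of the other levels here is a single point on those geometries. Two questions stay open. What barrier does each level give for this saddle point, and how far does each of those barriers stand from the one at the geometry's own level?

The setting, unless another is named: electronic energy, B3LYP-D3(BJ)/def2-SVP, the gas phase, with a barrier measured from the separated molecules. For this ketene and this alkyne, the geometry's own level gives a 9.2 kcal/mol barrier at B3LYP-D3(BJ)/def2-SVP in the gas phase, in electronic energy, above the separated molecules.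

What do the other levels give? A change of basis set alone brings an 8.2 kcal/mol barrier at B3LYP-D3(BJ)/6-31G(d)//B3LYP-D3(BJ)/def2-SVP in the gas phase, in electronic energy, above the separated molecules. On the basis set of the geometry's own level, the next single point comes to a 20.5 kcal/mol barrier at B3LYP/def2-SVP//B3LYP-D3(BJ)/def2-SVP in the gas phase, in electronic energy, above the separated molecules. A second functional on that basis set yields a 13.9 kcal/mol barrier at ωB97X-D/def2-SVP//B3LYP-D3(BJ)/def2-SVP in the gas phase, in electronic energy, above the separated molecules. The last single point changes functional and basis set at once and arrives at a 16.9 kcal/mol barrier at ωB97M-V/def2-TZVP//B3LYP-D3(BJ)/def2-SVP in the gas phase, in electronic energy, above the separated molecules.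

What separates the two sides of the drawn reaction? The geometry's own level gives a reaction energy of -59.3 kcal/mol at B3LYP-D3(BJ)/def2-SVP in the gas phase, in electronic energy, between the separate, relaxed molecules of the two sides. The change of basis set alone brings a reaction energy of -62.1 kcal/mol at B3LYP-D3(BJ)/6-31G(d)//B3LYP-D3(BJ)/def2-SVP in the gas phase, in electronic energy, between the separate, relaxed molecules of the two sides. The next single point gives a reaction energy of -52.2 kcal/mol at B3LYP/def2-SVP//B3LYP-D3(BJ)/def2-SVP in the gas phase, in electronic energy, between the separate, relaxed molecules of the two sides. The second functional yields a reaction energy of -64.4 kcal/mol at ωB97X-D/def2-SVP//B3LYP-D3(BJ)/def2-SVP in the gas phase, in electronic energy, between the separate, relaxed molecules of the two sides. The last single point arrives at a reaction energy of -56.8 kcal/mol at ωB97M-V/def2-TZVP//B3LYP-D3(BJ)/def2-SVP in the gas phase, in electronic energy, between the separate, relaxed molecules of the two sides.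

How large is each shift of the barrier, then, against the geometry's own level? Three of the levels have a shift to state here, and they come in the order used above.

In electronic energy in the gas phase, the change from B3LYP-D3(BJ)/def2-SVP to B3LYP/def2-SVP//B3LYP-D3(BJ)/def2-SVP raises the barrier, counted from the separated molecules, by 11.3 kcal/mol. In electronic energy in the gas phase, the change from B3LYP-D3(BJ)/def2-SVP to ωB97X-D/def2-SVP//B3LYP-D3(BJ)/def2-SVP raises the barrier, counted from the separated molecules, by 4.7 kcal/mol. In electronic energy in the gas phase, the change from B3LYP-D3(BJ)/def2-SVP to ωB97M-V/def2-TZVP//B3LYP-D3(BJ)/def2-SVP raises the barrier, counted from the separated molecules, by 7.7 kcal/mol.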